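The groups on and next to the reacting atoms can be read off the reaction as drawn: `CCC[C:4](=[O:1])[CH:7]=[C:5]=[O:9].CO[C:3]#[CH:6]>>CCC[c:4]1[o:1][c:3](OC)[cH:6][c:5](=[O:9])[cH:7]1`. As drawn, from left to right, this step is a [4+2] cycloaddition of an alpha-oxoketene with an alkyne to a 4H-pyran-4-one.

What does the ketene molecule carry? C4 bears an unbranched propyl chain and is doubly bonded to O1, which makes it a ketone carbon. Its other neighbour is C7, a carbon with one hydrogen. C7 is doubly bonded to C5, and C5 is doubly bonded to O9, which gives the ketene unit. The ketone and the ketene therefore share C7 as their link, and the chain O1, C4, C7, C5 holds four atoms.

What does the alkyne carry? It is a terminal alkyne with a methoxy group on one end. C3 bears the oxygen of that group, C6 bears a hydrogen, and a triple bond joins the two. This molecule offers two atoms to the new ring.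

Which bonds are new? Two bonds form, both between the two molecules. O1-C3 forms and joins the ketone oxygen to the alkyne carbon with the methoxy group. C5-C6 forms and joins the ketene carbon that holds O9 to the alkyne carbon with the hydrogen.

Which drawn bonds change their order? O1-C4 drops to a single bond. C7-C5 drops to a single bond. C3-C6 drops from a triple to a double bond. C4-C7 rises to a double bond. O9 is drawn doubly bonded to C5 on both sides of the arrow. The propyl chain and the methoxy group keep their bonds as drawn, and no atom leaves.

What is new in the product? It holds a six-membered ring of one oxygen and five carbons. O1 is the ring oxygen, C5 with O9 is the ring ketone, and C4 and C3 flank O1 with the propyl chain and the methoxy group.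

Counted from the separated molecules; in this class two molecules meet at the saddle point; all at B3LYP-D3(BJ)/def2-SVP, geometries and harmonic frequencies too, as ideal gases at 298.15 K and 1 atm each. The Gibbs free energy of activation is the electronic barrier plus the changes in zero-point energy and thermal enthalpy, plus the entropy term, which is minus the temperature times the change in entropy. In electronic energy 3.2 kcal/mol, in free energy 16.0 kcal/mol: this reaction's correction comes to +12.8 kcal/mol. By itself the entropy term is +12.2 kcal/mol: two molecules that moved freely are one unit at the saddle point, and that motion is now vibration. 239 reactions counted for the class: a median correction of +12.7 kcal/mol, four in five between +11.4 kcal/mol and +13.9 kcal/mol; here it lies inside that range. Among these reactions a correction of +12.7 kcal/mol brought the electronic barrier to the one in free energy, within a margin of 1.3 kcal/mol, in at least four cases in five. Here: 15.9 kcal/mol by the sum, 16.0 kcal/mol by the calculation: 0.1 kcal/mol apart, inside the margin. This step's electronic barrier is better taken from ωB97M-V/def2-TZVP, which on the same geometries gives 10.7 kcal/mol.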